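Notes on the nitrogen loss from the bicycle with two nitrogen bridges. What the forecaster could see: the drawn structures, the bonds that change, the level and the medium. What it could not see: any number from the calculation. So start where it started, with the drawing.

The step: `COC(=O)[C@@]1(CO)C[C@:3]2(C)[N:6]=[N:7][C@H:4]1[N:5]=[N:2]2>>COC(=O)[C@@]1(CO)C[C:3](C)=[N:6][N:7]=[CH:4]1.[N:5]#[N:2]`.

The step drawn here, read from left to right, is a retro-Diels-Alder loss of dinitrogen from the bicyclic adduct of an azine and an alkene.

Reading the reactant, C3 and C4 are the two bridgeheads, and three bridges of two atoms each join them. One bridge is N2 and N5, with a double bond between them; N2 is bonded to C3 and N5 to C4. A second bridge is N6 and N7, also joined by a double bond; N6 is bonded to C3 and N7 to C4. The third is a methylene group on C3 and a quaternary carbon on C4, and that quaternary carbon carries the ester group and the hydroxymethyl group. C3 bears a methyl group and C4 bears a hydrogen. Two bonds break, C3-N2 and N5-C4, and the N2 and N5 pair leaves as dinitrogen. What remains is a six-membered ring made of C3, N6, N7, C4, the quaternary carbon and the methylene carbon. In that ring C3-N6 rises to a double bond, C4-N7 rises to a double bond, and N7-N6 drops to a single bond.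

From this drawing the forecaster reasoned that losing dinitrogen should release a lot of energy, because the triple bond of the free molecule is very stable. It reasoned that a step this strongly downhill should reach its transition state early, with the breaking bonds stretched only modestly. It expected a low barrier, the price of loosening a weak carbon-nitrogen single bond next to an azo group. The forecaster reasoned that the fully substituted C3 with its methyl group should tolerate developing positive or radical character better. It therefore expected C3-N2 to be the longer of the two breaking bonds at the transition state.

Now the calculation, one bond at a time. Take the bond to the methyl-bearing carbon: the optimised structure has a C3-N2 distance of 1.49 Å at the reactant end of the path. Then comes a C3-N2 distance of 1.83 Å at the transition state. The forecast of 2.15 Å for C3-N2 is 0.32 Å longer than the calculated value.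

The other breaking bond sits on the carbon with the hydrogen, and there the optimised structure has an N5-C4 distance of 1.48 Å at the reactant end of the path. Then comes an N5-C4 distance of 1.78 Å at the transition state. The forecast of 2.05 Å for N5-C4 is 0.27 Å longer than the calculated value. N5-C4 at the transition state, 1.78 Å, is shorter than C3-N2, 1.83 Å.

How high is the climb to this structure? Energies now: energies are given in electronic energy at B3LYP-D3(BJ)/def2-SVP in the gas phase, unless something else is named, and a barrier is counted from the reactant at its lowest located minimum. The overall step comes out at a -33.6 kcal/mol reaction energy in electronic energy between the separate, relaxed molecules of the two sides at B3LYP-D3(BJ)/def2-SVP in the gas phase.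

The climb itself comes next, scored by four functionals. One scoring is a barrier in electronic energy above the reactant at its lowest located minimum at ωB97X-D/def2-SVP//B3LYP-D3(BJ)/def2-SVP in the gas phase that comes to 13.0 kcal/mol. Another is a barrier in electronic energy above the reactant at its lowest located minimum at PBE0-D3(BJ)/def2-SVP//B3LYP-D3(BJ)/def2-SVP in the gas phase that comes to 12.1 kcal/mol. A third is a barrier in electronic energy above the reactant at its lowest located minimum at ωB97M-V/def2-TZVP//B3LYP-D3(BJ)/def2-SVP in the gas phase that comes to 11.2 kcal/mol. The fourth, on which these notes run, is a barrier in electronic energy above the reactant at its lowest located minimum at B3LYP-D3(BJ)/def2-SVP in the gas phase that comes to 8.8 kcal/mol. The blind forecast of 18.0 kcal/mol for the barrier in electronic energy above the reactant at its lowest located minimum at B3LYP-D3(BJ)/def2-SVP in the gas phase lies 9.2 kcal/mol over the calculated value.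

The medium gets a quick check. Going from the gas phase to the SMD (solvation model based on density) continuum model of acetonitrile at B3LYP-D3(BJ)/def2-SVP, in electronic energy, moves the barrier, counted from the reactant at its lowest located minimum, by 0.3 kcal/mol, which counts as about the same. Going from the gas phase to the SMD (solvation model based on density) continuum model of toluene at B3LYP-D3(BJ)/def2-SVP, in electronic energy, moves the barrier, counted from the reactant at its lowest located minimum, by 0.2 kcal/mol, which counts as about the same.

Last question: where on the path does this structure sit? For that I need the bonding, and bond orders are Wiberg bond orders in the IAO basis and charges are IAO charges. The two breaking bonds come to C3-N2 with a bond order of 0.54 at the transition state and N5-C4 with a bond order of 0.59. Around them the ring has C3-N6 with a bond order of 1.26, C4-N7 with a bond order of 1.27 and N7-N6 with a bond order of 1.52. The leaving pair has N2-N5 with a bond order of 2.34. As progress, C3-N2 has covered 43% of the way to its product bond order, and N5-C4 has covered 39% of the way to its product bond order. The two breaking bonds have made 41% of their change in bond order on average. Along the path the bonds change in one stage. Along the path C3-N2 and N5-C4 change together, with a synchronicity of 0.95 at the transition state. At the transition state, C3-N2 and N5-C4 are about equally far along.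

Where the structure sits on the path: the blind forecast that the transition state would be early does not hold: the saddle point is central.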